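What could the forecaster see? It saw the structures of the step, the bonds that change, the level and the medium; it saw no number of the calculation. The step is drawn as `c1(ccc(F)cc1C)C1=Nc2c(Br)cccc2S[C@H](C1)[C:8](=O)[O-:3].[Br:9][CH2:2]C=C>>N1=C(C[C@H]([C:8](=O)[O:3][CH2:2]C=C)Sc2c1c(ccc2)Br)c1ccc(cc1C)F.[Br-:9]`.

What changes between the two sides? On the left, the substrate carries a carboxylate on C8, with O3 as its charged oxygen, and the allyl bromide has Br9 on C2. On the right, O3 is bonded to C2 in a neutral ester and Br9 stands alone as bromide. So O3-C2 forms and C2-Br9 breaks. What happens here is a displacement of halide from an alkyl halide by a carboxylate.

How high should the barrier be? The forecaster reasoned that the carboxylate should be a strong nucleophile with its charge unscreened. It thought that sharing this charge over two oxygens should temper that strength. The forecaster expected a further cost from giving up the favourable binding between the two partners. The forecaster argued that the vinyl group should help through overlap of its pi system with the p-like orbital developing at C2. From these points the forecaster inferred a single figure for the barrier.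

How far should the two bonds have changed at the saddle point? The forecaster reasoned that a strong new ester bond and a stable leaving bromide should make the step release energy. It concluded that the transition state should be somewhat early to balanced. The forecaster pictured C2-Br9 as stretched and O3-C2 as long, each with a figure of its own.

What does the calculation give for the height? OrbMol v2 (a neural network potential) gave both energies and geometries. On the height of the step, barriers count from the two partners' complex, in gas-phase free energy (low modes treated after Grimme, 1 atm and 298 K), unless noted. The calculation finds a barrier of 15.4 kcal/mol. The blind guess of 13.0 kcal/mol for the barrier came out 2.4 kcal/mol too low. The path started from a single initial conformer.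

How much bonding do the changing bonds show at the saddle point? Bond orders (Wiberg) and charges come from GFN2-xTB. That structure carries an O3-C2 bond order of 0.26 in the transition state and a C2-Br9 bond order of 0.50. In the carboxylate group the same structure has a C8-O3 bond order of 1.41.

And the distances, bond by bond? The allyl bromide has a C2-Br9 length of 1.98 Å at the path's reactant end. The saddle point shows C2-Br9 measuring 2.48 Å at the transition state. The forecast of 2.35 Å for C2-Br9 lay 0.13 Å too short.

What of the new bond? The ester product has O3-C2 of length 1.46 Å at the end of the path. At the saddle point the two atoms stand with O3-C2 measuring 2.06 Å at the saddle point. The forecast of 2.03 Å for O3-C2 was 0.03 Å too short. The potential was built to copy ωB97M-V with def2-TZVPD.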